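`C[C:5](N)=[O:8].C[C:3](O)=[C:1](C)C`

Start with what the drawing itself fixes, and take nothing else on trust. In the amide, C5 carries a methyl group and an amino group and is doubly bonded to O8. In the enol, C3 carries a methyl group and a hydroxyl group, and C1, at the other end of the carbon-carbon double bond, carries two methyl groups. The reaction as drawn is `C[C:5](N)=[O:8].C[C:3](O)=[C:1](C)C>>C[C:5]1(N)[O:8][C:1](C)(C)[C:3]1(C)O`.

Read across the arrow, C3-C5 forms and C1-O8 forms. C3-C1 drops to a single bond, and C5-O8 drops to a single bond. The product holds a four-membered ring of C5, O8, C1 and C3, with the amino group still on C5 and the hydroxyl group still on C3.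

What has to be known about any barrier for this step? First, where its structures came from. The saddle point, at which the reacting atoms C5, O8, C1 and C3 form a ring, and the minima on both sides were optimised at B3LYP-D3(BJ)/def2-SVP. Every other level here is a single point on those geometries.

So how high is this saddle point, and what figure does each level put on it? What follows is electronic energy at B3LYP-D3(BJ)/def2-SVP in the gas phase wherever nothing else is named, with each barrier counted from the separated molecules. The calculation gives a barrier of 54.4 kcal/mol in electronic energy above the separated molecules at B3LYP-D3(BJ)/def2-SVP in the gas phase.

What stands beside that figure? The level that shares its basis set with the geometry's own comes next, and its single point yields a barrier of 63.4 kcal/mol in electronic energy above the separated molecules at B3LYP/def2-SVP//B3LYP-D3(BJ)/def2-SVP in the gas phase. Two levels on another basis set remain. The first of them arrives at a barrier of 58.7 kcal/mol in electronic energy above the separated molecules at M06-2X/def2-TZVP//B3LYP-D3(BJ)/def2-SVP in the gas phase. For the second, the same saddle point comes out with a barrier of 56.4 kcal/mol in electronic energy above the separated molecules at ωB97M-V/def2-TZVP//B3LYP-D3(BJ)/def2-SVP in the gas phase.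

A careful reader now asks, on those same geometries, how far the barrier at each level lies from the barrier at the geometry's own level, and in which direction. Take the levels in the same order. Going from B3LYP-D3(BJ)/def2-SVP to B3LYP/def2-SVP//B3LYP-D3(BJ)/def2-SVP, in electronic energy in the gas phase, raises the barrier, counted from the separated molecules, by 9.0 kcal/mol. Next, going from B3LYP-D3(BJ)/def2-SVP to M06-2X/def2-TZVP//B3LYP-D3(BJ)/def2-SVP, in electronic energy in the gas phase, raises the barrier, counted from the separated molecules, by 4.3 kcal/mol. Finally, going from B3LYP-D3(BJ)/def2-SVP to ωB97M-V/def2-TZVP//B3LYP-D3(BJ)/def2-SVP, in electronic energy in the gas phase, raises the barrier, counted from the separated molecules, by 2.0 kcal/mol.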